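Bonds to sort out in `N[C:9](O)=[O:6].N[CH2:8]N>>N[C:9](O)([OH:6])[CH:8](N)N`: C8-C9 and H8-O6 have to be made, C8-H8 has to be broken, and C9-O6 drops to a single bond. What is called its class here: steps of two public data sets, computed anew, whose bonds form, break and change in order between the same elements and in the same pattern as this one's.

Now the partners. The first, `N[C:9](O)=[O:6]`, is carbamic acid: C9 bears an amino group, a hydroxyl group and the doubly bonded O6, and that carbon is the only carbon in the molecule. The second, `N[CH2:8]N`, is methanediamine: C8 bears two amino groups and two hydrogens, and H8 is one of those hydrogens. Each partner has a single carbon atom, so neither starts with a carbon-carbon bond. Neither molecule has a ring as drawn, and neither carries a formal charge.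

Reading the change off the labels: the two molecules join into one, with C8-H8 adding across the double bond C9-O6. C8 goes to C9, and H8 goes to O6. The hydrogen that shifts comes from carbon. The hydrogens on nitrogen and on the hydroxyl oxygen stay where they are as drawn, and the three amino groups and the hydroxyl group keep their bonds to C8 and C9. All of these changes belong to the same step. At the saddle point the reacting atoms C8, C9, O6 and H8 form a ring of four atoms.

The product is `N[C:9](O)([OH:6])[CH:8](N)N`. Its new bonds are C8-C9 and H8-O6: C9 now bears an amino group, two hydroxyl groups and C8, and C8 bears two amino groups, one hydrogen and C9.

Counted from the separated molecules: electronic energies, gas phase, geometries from B3LYP-D3(BJ)/def2-SVP throughout. +0.7 kcal/mol: by so much this step's barrier moves from M06-2X/def2-TZVP, 84.1 kcal/mol, to ωB97M-V/def2-TZVP, 84.8 kcal/mol. In its class, 89 steps computed alike, the same change comes to +0.6 kcal/mol in the median and to between -0.9 kcal/mol and +1.2 kcal/mol in eight of ten: this step lies inside that span. A next step of this class computed alike: its barrier at M06-2X/def2-TZVP plus the class's median, give or take 1.5 kcal/mol, is what to expect at ωB97M-V/def2-TZVP: it held in eight of ten or more of these steps. On this step itself 84.1 kcal/mol with the median added gives 84.7 kcal/mol, 0.1 kcal/mol from the 84.8 kcal/mol at ωB97M-V/def2-TZVP: within that allowance; with nothing added the two barriers lie 0.7 kcal/mol apart; this step is itself among the 89 steps counted.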